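`C[Si](C)(C)[C@:2]12[CH:11]=[CH:8][C@H:10]([O:9][C:6]1=O)[C:3](C(F)F)=[CH:5]2`

Study notes on this step. The trimethylsilyl group sits directly on C2, a quaternary bridgehead that also holds the lactone carbonyl carbon C6, and the difluoromethyl group sits on C3, right next to the other bridgehead, C10, which carries one hydrogen and the ring oxygen O9.

The step as drawn is `C[Si](C)(C)[C@:2]12[CH:11]=[CH:8][C@H:10]([O:9][C:6]1=O)[C:3](C(F)F)=[CH:5]2>>C[Si](C)(C)[c:2]1[cH:11][cH:8][cH:10][c:3](C(F)F)[cH:5]1.O=[C:6]=[O:9]`.

The step drawn here, read from left to right, is a retro-Diels-Alder loss of carbon dioxide from the bicyclic adduct of a 2-pyrone and an alkyne.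

On the left stands a single molecule, `C[Si](C)(C)[C@:2]12[CH:11]=[CH:8][C@H:10]([O:9][C:6]1=O)[C:3](C(F)F)=[CH:5]2`: a six-membered all-carbon ring spanned by a lactone bridge. That bridge runs from C2 through C6 and O9 to C10, and C6 carries the carbonyl oxygen. The other two links between the bridgeheads are alkene units, C11 and C8 on one side, C5 and C3 on the other. On the right stand two molecules. One is `C[Si](C)(C)[c:2]1[cH:11][cH:8][cH:10][c:3](C(F)F)[cH:5]1`, a meta-disubstituted benzene ring with C5 between the two substituted carbons C2 and C3. The other is `O=[C:6]=[O:9]`, carbon dioxide, built from C6, O9 and the carbonyl oxygen.

Two bonds break: C2-C6 and C10-O9. No pair of atoms is joined that was unjoined on the left. O9-C6 rises to a double bond. In the carbon ring, C2-C11, C2-C5, C8-C10 and C10-C3, all single on the left, gain double-bond character, while C11-C8 and C5-C3, both double on the left, become bonds of the benzene ring. C2 and C10 each go from four neighbours to three.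

Geometries, harmonic frequencies and energies are all computed at B3LYP-D3(BJ)/def2-SVP in the gas phase; in this class one molecule becomes two; both reaction energies are taken between the separate, relaxed molecules of the two sides, the reactant side's energy being taken off the product side's.

A correction of -1.7 kcal/mol leads from this step's reaction energy of -46.8 kcal/mol in electronic energy to -48.5 kcal/mol with zero-point energy.

Zero-point energy is what vibrations hold even at absolute zero; one molecule ends as two, so some vibrations have turned into free motion, and the product side holds less zero-point energy.

Class aside, over 8,144 computed steps in which one molecule becomes two, none larger than 24 non-hydrogen atoms, the corrections centre on a median of -3.8 kcal/mol, with four in five between -5.0 kcal/mol and -2.4 kcal/mol; without a class to go by, the estimate is the electronic reaction energy less 3.8 kcal/mol, give or take 1.4 kcal/mol.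

Among 367 counted steps of this class the median correction is -2.1 kcal/mol; -2.4 kcal/mol to -1.6 kcal/mol holds four in five; this step's own correction lies inside that range.

With the class known, take 2.1 kcal/mol off a further step's electronic reaction energy to get the one with zero-point energy, with a margin of 0.5 kcal/mol (how far that range reaches from its median); both margins are on the correction between the two kinds of energy, neither on the level's own error.

On this step, by the count of molecules alone, -46.8 kcal/mol less 3.8 kcal/mol gives -50.6 kcal/mol, 2.1 kcal/mol from the computed -48.5 kcal/mol: outside the count's margin of 1.4 kcal/mol.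

Worked with the class's median, -46.8 kcal/mol less 2.1 kcal/mol comes to -48.9 kcal/mol, 0.4 kcal/mol from the computed -48.5 kcal/mol, inside the class's margin of 0.5 kcal/mol; of the two the class's rule lands nearer.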